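The forecaster could see the structures and the bonds that change, and it could see no number of the calculation. What lay before it was this reaction: `c1cccc(-c2sc3[n:5]cc(Cl)cc3c2C2=NCCN2)c1.[CH3:9][Br:6]>>c1c(cccc1)-c1c(C2=NCCN2)c2c(s1)[n+:5](cc(Cl)c2)[CH3:9].[Br-:6]`.

The substrate is a thiophene fused to a six-membered ring that holds N5 and bears a chlorine. The thiophene carbons carry a phenyl group and a five-membered ring with two nitrogens. Two neutral molecules stand on the left, a cation and an anion on the right. The bond N5-C9 forms and the bond C9-Br6 breaks.

The step is a halide displacement at carbon by a pyridine-type ring nitrogen.

What barrier should such a step have? The forecaster reasoned that the cost of separating charge would fall on the internal electrostatics of the forming ion pair alone. It expected that cost to weigh on the barrier. The methyl carbon and bromide as a leaving group should help. The forecaster judged that the ring chlorine and the thiophene flank next to N5 would reduce nucleophilicity a little. It expected the large ring framework to offset part of that penalty. The forecaster reasoned from a simple pyridine with bromomethane. It assumed a further free-energy cost for joining two molecules. It concluded that a small net deactivation should remain.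

What of the two bonds at the transition state? The forecaster reasoned that C9-Br6 would have to stretch beyond its normal length before the ion pair became favourable. It expected N5 then to stand close to C9.

Both energies and geometries were produced by OrbMol v2, which is a neural network potential. The scale is gas-phase free energy (low modes treated after Grimme, 1 atm and 298 K), from the separate molecules, unless said otherwise.

What is the barrier, then? For this step the computation returns a barrier of 42.3 kcal/mol. The blind forecast of 31.0 kcal/mol for the barrier ended up 11.3 kcal/mol too low. One starting conformer lies behind the barrier.

Which way does charge move between the two partners? Wiberg bond orders and charges were computed with GFN2-xTB. The substrate has given up charge at the transition state, and the bromomethane has taken up charge at the saddle point.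

What do the bonds look like in that one picture? The computed structure shows an N5-C9 bond order of 0.40 at the saddle point, beside a C9-Br6 bond order of 0.53. The atoms N5, C9 and Br6 make an angle N5-C9-Br6 of 179° at the saddle point.

How long is the breaking bond? The reactant bromomethane has C9-Br6 measuring 1.94 Å at the start of the path. Next comes a C9-Br6 distance of 2.50 Å in the transition state. The guess of 2.48 Å for C9-Br6 was 0.02 Å too short.

And the forming bond? The product cation has N5-C9 of length 1.46 Å at the product end of the path. Next comes an N5-C9 distance of 1.89 Å at the saddle point. The forecast of 2.00 Å for N5-C9 proved 0.11 Å too long. The potential imitates ωB97M-V in def2-TZVPD.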